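Exam question: follow this step along its path from the reactant end to the product end, and state where the transition state lies, how high the barrier is and how the bonds change.

The step as drawn is `CCC[C:5](CCC)=[O+:1][O-:6].C[OH:3]>>CCC[C:5](CCC)([O:1][OH:6])[O:3]C`. In `CCC[C:5](CCC)=[O+:1][O-:6]`, C5 carries two propyl chains and is double-bonded to O1; O1 bears a formal positive charge and is joined to O6, which bears a formal negative charge. In `C[OH:3]`, O3 carries a methyl group and H3. In `CCC[C:5](CCC)([O:1][OH:6])[O:3]C`, C5 carries the same two propyl chains, O3 with its methyl group, and O1; O1 is joined to O6, and O6 holds the former H3, with both formal charges gone. Two bonds form, C5-O3 and O6-H3, and one breaks, O3-H3. C5-O1 drops to a single bond. So H3 passes from O3 to O6, and C5 goes from three neighbours to four. O6 is the terminal oxygen of the chain C5, O1, O6, and it is the atom that takes H3. As drawn, from left to right, this step is a gas-phase addition of the O-H bond of a single water or alcohol molecule across a carbonyl oxide.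

Now the path. What follows is electronic energy at B3LYP-D3(BJ)/def2-SVP in the gas phase wherever nothing else is named, with each barrier counted from the complex of the two partners. The charges are IAO charges and the bond orders are of Wiberg's kind, in the IAO basis.

The atoms to watch on the climb are C5, O3, O6 and H3. 25% into the stretch of the path in which the bonds change, the electronic energy at B3LYP-D3(BJ)/def2-SVP in the gas phase stands at 7.3 kcal/mol above the complex of the two partners; C5-O3 is 2.13 Å long (bond order 0.23), O6-H3 is 1.53 Å long (0.23), O3-H3 is 1.04 Å long (0.65).

Where does the transition state lie? The transition state comes at 33% of the stretch of the path in which the bonds change.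

How high is the path at that point? The calculation gives a 7.8 kcal/mol barrier in electronic energy above the complex of the two partners at B3LYP-D3(BJ)/def2-SVP in the gas phase. Beside it stands a 7.7 kcal/mol barrier in electronic energy above the complex of the two partners at ωB97M-V/def2-TZVP//B3LYP-D3(BJ)/def2-SVP in the gas phase.

How far have the bond changes come at the transition state? Judged by how far the bond changes have come at the transition state, 27% on average (under 40% early, over 60% late), the transition state is early; the per cent of the stretch says where it lies on the way, which is another measure.

Do O6-H3 and O3-H3 change together or one after the other? Along the path O6-H3 and O3-H3 change together.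

And where does each of C5-O3, O6-H3 and O3-H3 reach the midpoint of its change? C5-O3 reaches half of its change at 44% of the stretch of the path in which the bonds change, O6-H3 reaches half of its change at 41% of that stretch, and O3-H3 reaches half of its change at 42% of that stretch. Along the path the bonds change in one stage.

The atoms to watch beyond the transition state are again C5, O3, O6 and H3. 97% into the stretch of the path in which the bonds change, the electronic energy at B3LYP-D3(BJ)/def2-SVP in the gas phase stands at 23.1 kcal/mol below the complex of the two partners; C5-O3 is 1.46 Å long (bond order 0.90), O6-H3 is 0.98 Å long (0.80), O3-H3 is 1.81 Å long (0.07). At 97% of that stretch the path is not yet at its end: the energy there lies 3.9 kcal/mol above the minimum at the product end of the path. The step comes out with a reaction energy in electronic energy between the minima at the two ends of the path at B3LYP-D3(BJ)/def2-SVP in the gas phase that comes to -27.0 kcal/mol.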